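In `C[C:3]#[N+:7][O-:6].C[C:8](C)=[N:4]CC#N>>C[C:3]1=[N:7][O:6][C:8](C)(C)[N:4]1CC#N` the bonds to make are C3-N4 and O6-C8, while C3-N7 and N4-C8 each give up one line of the drawing. The step drawn here, read from left to right, is a 1,3-dipolar cycloaddition of a nitrile oxide to an imine. The nitrile oxide is `C[C:3]#[N+:7][O-:6]`: a methyl group on C3, a triple bond from C3 to N7, and O6 on N7, with a formal plus charge on N7 and a formal minus charge on O6. The imine is `C[C:8](C)=[N:4]CC#N`. Its C8 carries two methyl groups and a double bond to N4, and N4 carries a methylene group that bears a cyano group. That methylene group, the cyano group and all three methyl groups stay as drawn. The labels give the pairing: C3, the carbon of the nitrile oxide, takes N4, the nitrogen of the imine, and O6, the oxygen of the nitrile oxide, takes C8, the carbon of the imine. C3-N7 is drawn as a triple bond on the left of the arrow and as a double bond on the right, and N4-C8 drops to a single bond. The two molecules combine with no atom lost, and the formal charges on N7 and O6 are gone. The product `C[C:3]1=[N:7][O:6][C:8](C)(C)[N:4]1CC#N` holds a new five-membered ring of C3, N7, O6, C8 and N4. In it C3 bears its methyl group, N4 and the double bond to N7. C8 bears its two methyl groups, O6 and N4, all by single bonds. N4 bears C3, C8 and the methylene group, and the cyano group stands outside the ring. Counted from the separated molecules; in this class two molecules meet at the saddle point; all at B3LYP-D3(BJ)/def2-SVP in the gas phase, the geometries and harmonic frequencies too. Added here is the change in zero-point energy, the energy that a molecule's vibrations keep even at absolute zero. This reaction's barrier: 7.1 kcal/mol in electronic energy, 8.1 kcal/mol with zero-point energy; the correction is +1.0 kcal/mol. Over 57 counted reactions of the class: a median of +0.8 kcal/mol, +0.5 kcal/mol to +1.4 kcal/mol for four in five. Adding 0.8 kcal/mol to the electronic barrier of each of these reactions gave the one with zero-point energy to within 0.6 kcal/mol in at least four cases in five: the margin to keep. Here: 7.9 kcal/mol by the sum, 8.1 kcal/mol by the calculation: 0.2 kcal/mol apart, inside the margin.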